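Around the ring of `COC(=O)[C:6]1=[C:4](c2ncco2)[N:8](C)[C:5](=[O:1])[C:9]1=[O:3]` the groups are easy to place: a methyl group on N8, an oxazole ring on C4, a methyl ester on C6, and a carbonyl oxygen on each of C5 and C9. As drawn, the reaction is `COC(=O)[C:6]1=[C:4](c2ncco2)[N:8](C)[C:5](=[O:1])[C:9]1=[O:3]>>COC(=O)[C:6](/[C:4](c1ncco1)=[N:8]/C)=[C:9]=[O:3].[C-:5]#[O+:1]`. As drawn, from left to right, this step is a loss of carbon monoxide from a pyrrole-2,3-dione to an imidoylketene.

The starting molecule has a five-membered ring made of N8, C4, C6, C9 and C5, with a carbon-carbon double bond between C4 and C6. The two carbonyl carbons, C5 and C9, are direct neighbours, and C5 is also bonded to the ring nitrogen N8. C5 therefore stands between the two ring bonds that are lost: N8-C5 breaks and C5-C9 breaks. No other bond breaks, and no bond forms between atoms that were apart. C5 leaves the ring with its oxygen O1 as carbon monoxide, `[C-:5]#[O+:1]`, and C5-O1 rises to a triple bond. The ring is now open, and the bonds along the remaining chain of N8, C4, C6 and C9 change their order: N8-C4 rises to a double bond, C6-C4 drops to a single bond, and C9-C6 rises to a double bond. The organic product, `C/[N:8]=[C:4](/[C:6](=[C:9]=[O:3])C(=O)OC)c1ncco1`, is an open chain with two new units: a carbon-nitrogen double bond between C4 and N8, and a ketene end in which C9 bears only C6 and O3. The oxazole ring, the methyl ester and the methyl group on N8 stay as they were drawn.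

Geometries from B3LYP-D3(BJ)/def2-SVP; on them electronic energies in the gas phase, barriers from the reactant at its lowest located minimum. This step's barrier is 44.2 kcal/mol at B3LYP-D3(BJ)/def2-SVP and 39.5 kcal/mol at B3LYP-D3(BJ)/def2-TZVP: it moves by -4.7 kcal/mol. The class's own record, 125 steps computed alike: a median move of -5.1 kcal/mol, eight of ten from -5.6 kcal/mol to -4.6 kcal/mol: this step lies inside that span. The barrier at B3LYP-D3(BJ)/def2-SVP with the class's median added came within 0.5 kcal/mol of the barrier at B3LYP-D3(BJ)/def2-TZVP in eight of ten or more of these steps: allow for as much on a next step of the class. For this step too the sum came within the allowance: 39.1 kcal/mol, 0.4 kcal/mol from its barrier at B3LYP-D3(BJ)/def2-TZVP; with nothing added the two barriers lie 4.7 kcal/mol apart; this step is one of the 125 steps counted.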